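Notes to self on one step. The forecaster saw the structures, the bonds that change, the level and the medium, and it saw no number of the calculation. So everything here starts from the drawing.

The step as drawn: `[CH2:9]=[N+:2]=[N-:1].C[C:5]#[C:4]c1cc(F)cc(F)c1>>C[C:5]1=[C:4](c2cc(F)cc(F)c2)[CH2:9][N:2]=[N:1]1`. The step drawn here, read from left to right, is a 1,3-dipolar cycloaddition of a diazo compound to an alkyne. Partner A is `[CH2:9]=[N+:2]=[N-:1]`, which bears N1, N2 and C9, and partner B is `C[C:5]#[C:4]c1cc(F)cc(F)c1`, which bears C4 and C5.

Reading the drawing: C9 is the methylene end of partner A, N1 is its terminal nitrogen, and N2 stands between them. On partner B, the triple bond joins C4 and C5. C4 carries the phenyl ring with its two fluorines, and C5 carries the methyl group. Two bonds form, C9-C4 and N1-C5, and they close a ring of five atoms in the product: C9, N2, N1, C5 and C4. In that ring C4 and C5 are joined by a double bond, as are N2 and N1, and C9 is a methylene between C4 and N2.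

What would somebody make of this with no computer? The forecaster reasoned that the aryl ring would lower the empty orbital of the triple bond. It reasoned that the two fluorines would make the ring electron-poor, and that this should help attack by the nucleophilic carbon of the dipole. The forecaster reasoned that attack of C9 on C4 would leave negative character on C5, which would have only a methyl group to stabilise it. The forecaster judged this the less favoured orientation of the two, and it guessed a barrier from that. The forecaster reasoned that C9 would be the more nucleophilic end of the dipole, so C9-C4 should run ahead of N1-C5. It guessed a length for each of these bonds at the saddle point, with N1-C5 the longer. Both bonds were expected to be partly made there, and the forecaster concluded that the transition state would be central.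

Now the calculation. The path has a single stage, and its saddle point has a single imaginary frequency of 458i cm-1. Looking at how that motion divides, of the stretching of the two forming bonds in the imaginary mode, C9-C4 makes up 63%.

Next, the distances. The optimised structure has C9-C4 measuring 2.25 Å at the transition state. The forecast of 2.30 Å for C9-C4 proved 0.05 Å too long, which counts as a hit. At the nitrogen end of the ring the geometry gives N1-C5 measuring 2.29 Å. The forecast of 2.45 Å for N1-C5 proved 0.16 Å too long. For scale, the finished ring has C9-C4 measuring 1.50 Å at the product end of the path and N1-C5 measuring 1.43 Å.

Energies need their convention stated: unless the sentence names something else, read every energy as electronic energy at ωB97M-V/def2-TZVP on geometries from B3LYP-D3(BJ)/def2-SVP in the gas phase and every barrier as measured from the complex of the two partners. For the overall step the calculation has a -52.2 kcal/mol reaction energy between the minima at the two ends of the path, in electronic energy at ωB97M-V/def2-TZVP//B3LYP-D3(BJ)/def2-SVP in the gas phase. On the frontier orbitals of the two partners, the gap from the HOMO of partner B to the LUMO of partner A at B3LYP-D3(BJ)/def2-SVP, 5.2 eV, is larger than the gap from the HOMO of partner A to the LUMO of partner B at B3LYP-D3(BJ)/def2-SVP, 4.8 eV. For the climb itself, the calculation gives a 21.6 kcal/mol barrier above the complex of the two partners, in electronic energy at ωB97M-V/def2-TZVP//B3LYP-D3(BJ)/def2-SVP in the gas phase. The blind forecast of 20.0 kcal/mol for the barrier in electronic energy above the complex of the two partners at ωB97M-V/def2-TZVP//B3LYP-D3(BJ)/def2-SVP in the gas phase proved 1.6 kcal/mol too low, which counts as a hit.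

For the rest of these notes, the bond orders are of Wiberg's kind, in the IAO basis and the charges are IAO charges, at B3LYP-D3(BJ)/def2-SVP. The new bonds carry C9-C4 with a bond order of 0.29 at the transition state and N1-C5 with a bond order of 0.26. On the partners' own bonds, the calculation has C9-N2 with a bond order of 1.34, C4-C5 with a bond order of 2.45 and N2-N1 with a bond order of 2.28. Turning to progress, C9-C4 has covered 29% of the way to its product bond order, and N1-C5 has covered 24% of the way to its product bond order. The two forming bonds have made 26% of their change in bond order on average. On the look of the transition state, the blind forecast that the transition state would be central does not hold: the saddle point is early.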